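How high is the barrier of this step, and what do I allow for on the next one of its kind?

Take the drawing: `C[N+:5](C)([O-:7])[CH2:3][C:9]#[C:2]c1cccnc1>>C[N:5](C)[O:7][C:2](c1cccnc1)=[C:9]=[CH2:3]`. As drawn, from left to right, this step is a [2,3] shift of propargylamine N-oxides to O-allenyl hydroxylamines.

Start with the reactant. The oxide oxygen O7 carries a negative formal charge and is bonded to N5, which carries the positive one and bears two methyl groups. N5 is also bonded to the methylene carbon C3, and C3 to C9, one end of a carbon-carbon triple bond. The other end of that triple bond, C2, bears a pyridine ring, attached through a ring carbon meta to the ring nitrogen.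

In the step, C2-O7 forms, joining the oxide oxygen to the ring-bearing alkyne carbon, and C3-N5 breaks. C9-C3 rises to a double bond, and C2-C9, drawn triple in the reactant, is drawn double in the product. The product is an allene with C9 at its centre: C2 bears O7 beside the ring, C3 is a terminal methylene, and N5 and O7 are both neutral.

Both barriers are electronic energies in the gas phase, counted from the reactant at its lowest located minimum, on geometries from B3LYP-D3(BJ)/def2-SVP. Between B3LYP/def2-SVP and B3LYP-D3(BJ)/def2-SVP this step's barrier moves by -1.3 kcal/mol: from 13.3 kcal/mol to 12.0 kcal/mol. In its class 36 steps are computed alike, median move 0.0 kcal/mol; eight of ten are found in the span from -1.3 kcal/mol to +0.3 kcal/mol: this step lies at the lower edge of that span. The class's median move, 0.0 kcal/mol, is slight, and the allowance is what counts; the B3LYP-D3(BJ)/def2-SVP barrier of a next step computed alike is estimated from its B3LYP/def2-SVP barrier by adding the class's median, and 1.3 kcal/mol is the allowance: in the class itself that held for eight of ten or more of the steps. By themselves this step's two barriers differ by 1.3 kcal/mol; with the median added the sum reads 13.3 kcal/mol and misses by 1.3 kcal/mol: within the allowance. This step is itself among the 36 steps counted. B3LYP-D3(BJ)/def2-SVP puts this step's barrier too low: on the same geometries ωB97M-V/def2-TZVP gives 21.8 kcal/mol.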